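In `C[C:6](=[S:4])[O:1][c:3]1ccccc1Br` the aryl ring is bound through C3 to O1, and a bromine atom sits on the ring carbon next to C3. O1 is joined to C6, which carries a methyl group and a double bond to S4. The chain leading out of the ring therefore runs C3, O1, C6, S4. The step as drawn is `C[C:6](=[S:4])[O:1][c:3]1ccccc1Br>>C[C:6]([S:4][c:3]1ccccc1Br)=[O:1]`. The step drawn here, read from left to right, is a 1,3 shift of an aryl group from oxygen to sulfur in O-aryl thiono compounds. Comparing the two sides, C3-S4 forms and C3-O1 breaks, while O1-C6 rises to a double bond and C6-S4 drops to a single bond. The methyl group stays on C6, and the bromine atom stays on its ring carbon.

The drawing leaves several questions open. How long are the two bonds at C3 at the transition state, and how far has each come? What has happened by then to the two bonds at C6? Where between reactant and product does the structure lie? How is charge shared among C3, O1 and S4 on the way there? How high is the barrier, and where does the step end?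

The two ends of the path give the scale for the distances, with a C3-O1 distance of 1.38 Å at the reactant end of the path and a C3-S4 distance of 1.78 Å at the product end of the path. The optimised saddle point has C3-S4 at 2.28 Å and C3-O1 at 1.86 Å at the transition state. By bond order is meant the Wiberg bond order in the IAO basis, by charge the IAO charge, at B3LYP-D3(BJ)/def2-SVP. The two bonds at C3 appear in this structure as C3-S4 with a bond order of 0.55 at the transition state and C3-O1 with a bond order of 0.45. The two bonds at C6 stand at O1-C6 with a bond order of 1.48 and C6-S4 with a bond order of 1.38. Turning to progress, C3-S4 has made 54% of its change in bond order, and C3-O1 has made 54% of its change in bond order. C3-O1 and C3-S4 are about equally far along at the transition state, with a synchronicity of 1.00 at the transition state. This is a central transition state, and along the path the bonds change in one stage.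

The charges come next, atom by atom. The migrating ring carbon passes from a charge of 0.19 e on C3 at the reactant end of the path to a charge of 0.14 e on C3 at the transition state. The oxygen passes from a charge of -0.28 e on O1 at the reactant end of the path to a charge of -0.34 e on O1 at the transition state. The sulfur passes from a charge of -0.13 e on S4 at the reactant end of the path to a charge of -0.01 e on S4 at the transition state.

That leaves the energies. For these, here the level is ωB97M-V/def2-TZVP//B3LYP-D3(BJ)/def2-SVP in the gas phase, energies are told in electronic energy and a barrier is measured from the minimum at the reactant end of the path, save where something else is named. The calculation gives a barrier that comes to 43.5 kcal/mol above the minimum at the reactant end of the path, in electronic energy at ωB97M-V/def2-TZVP//B3LYP-D3(BJ)/def2-SVP in the gas phase. Beyond the saddle point, the computed path closes with a reaction energy of -11.6 kcal/mol between the minima at the two ends of the path, in electronic energy at ωB97M-V/def2-TZVP//B3LYP-D3(BJ)/def2-SVP in the gas phase.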